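Let us put the step on the board and take our time with it: `Nc1ccc(Cn2cnc3ncnc-3[c:8]2[O-:7])cc1.C[CH2:5][Br:4]>>C[CH2:5][O:7][c:8]1c2ncnc-2ncn1Cc1ccc(N)cc1.[Br-:4]`.

The forecaster pictured O7 attacking C5 from the back with bromide leaving. The forecaster judged O7 a poor nucleophile for an anion. The forecaster reasoned that the negative charge would spread from O7 over the electron-poor fused rings and their nitrogens. This oxygen should behave more like that of an electron-poor phenoxide than that of an alkoxide. Alkylation should cost that spreading of charge. The forecaster concluded that the step would have only a weak driving force. The barrier should lie above that of a simple alkoxide and somewhat above that of phenoxide. A weak nucleophile and a weak driving force should mean a fairly late transition state with the leaving group advanced. The forecaster expected C5-Br4 to be stretched there. The forecaster expected O7-C5 to be long against its final value and fairly developed.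

We leave that reasoning on one side of the board and look at the drawing again. Read left to right, the step is a halide displacement at carbon by an aryloxide. In the drawing the substrate carries its negative charge on O7 and the bromoethane holds Br4 on C5. Two bonds are at issue here: O7-C5 forms and C5-Br4 breaks. To the right of the arrow we have a neutral product and a bromide ion.

Geometries and energies were computed with OrbMol v2, a neural network potential. Read electronic energy, gas phase, counted from the complex of the two partners, unless said otherwise.

So how high is the step? The calculation has a barrier that comes to 21.1 kcal/mol. The blind forecast of 21.0 kcal/mol for the barrier turned out 0.1 kcal/mol too low. Only one starting conformer was followed.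

Now we turn to the bonds. Wiberg bond orders and charges come from GFN2-xTB. Which way does the charge go between our two partners? The substrate has given up charge at the transition state, and the bromoethane has taken up charge at the transition state. What do the two reacting bonds look like at the saddle point? We read a bond order of 0.34 for O7-C5 at the transition state and a bond order of 0.40 for C5-Br4. C8-O7 is drawn single on both sides of the arrow, so we ask what the calculation says of it. There we find a bond order of 1.38 for C8-O7.

Let us write the lengths next, taking the carbon-bromine bond first. We begin with C5-Br4 at 1.99 Å at the reactant end of the path. Across from that stands C5-Br4 at 2.67 Å at the transition state. The forecast of 2.42 Å for C5-Br4 turned out 0.25 Å too short.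

That leaves the carbon-oxygen bond on the board. Here we write down O7-C5 at 1.47 Å at the product end of the path. Beside it goes O7-C5 at 1.98 Å at the transition state. The forecast of 2.00 Å for O7-C5 turned out 0.02 Å too long. The potential was trained to reproduce ωB97M-V/def2-TZVPD results.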